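`FC(F)(F)[C:3]#[N+:1][O-:6].C[C:9](C)=[N:2]CC#N`

Take the bonds C3-N2, O6-C9, C3-N1, N2-C9 and O6-N1, and ask what has to be made and what has to be broken among them in this reaction: `FC(F)(F)[C:3]#[N+:1][O-:6].C[C:9](C)=[N:2]CC#N>>C[C:9]1(C)[O:6][N:1]=[C:3](C(F)(F)F)[N:2]1CC#N`. As drawn, from left to right, this step is a 1,3-dipolar cycloaddition of a nitrile oxide to an imine.

What have you got on the left? The nitrile oxide is `[O-:6][N+:1]#[C:3]C(F)(F)F`. Its carbon, C3, carries a trifluoromethyl group and is triply bonded to N1; N1 carries the positive formal charge and is singly bonded to O6, which carries the negative one. The imine is `C[C:9](C)=[N:2]CC#N`. Its carbon, C9, carries two methyl groups and is doubly bonded to N2, and N2 carries a methylene group that ends in a cyano group.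

Which atoms meet? Count the bonds that are absent on the left and present on the right, and you find two. C3-N2 forms, joining the carbon of the nitrile oxide to the nitrogen of the imine. O6-C9 forms, joining the oxygen of the nitrile oxide to the carbon of the imine. And the bonds already there? You will find none lost outright. C3-N1 drops to a double bond, and N2-C9 drops to a single bond. O6-N1 is drawn as a single bond on both sides of the arrow.

What is new on the right, then? You see a five-membered ring, running C9, O6, N1, C3, N2. C9 now bears O6 and N2 beside its two methyl groups, N2 still carries its methylene group with the cyano group, and neither formal charge remains.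

Geometries from B3LYP-D3(BJ)/def2-SVP; on them electronic energies in the gas phase, barriers from the separated molecules. This step's barrier reads 2.2 kcal/mol at B3LYP-D3(BJ)/def2-SVP and 7.3 kcal/mol at B3LYP-D3(BJ)/def2-TZVP, a move by +5.1 kcal/mol. In its class, 50 steps computed alike, the same change comes to +3.1 kcal/mol in the median and to between +2.0 kcal/mol and +4.2 kcal/mol in eight of ten: this step lies over the upper end of that span. For a next step of this class computed alike: add the class's median to the barrier at B3LYP-D3(BJ)/def2-SVP and allow for 1.1 kcal/mol: in eight of ten or more of these steps the sum lay that near the barrier at B3LYP-D3(BJ)/def2-TZVP. For this step the sum is 5.3 kcal/mol and the barrier at B3LYP-D3(BJ)/def2-TZVP 7.3 kcal/mol: 2.0 kcal/mol apart, outside the allowance; taken as it is, the barrier at B3LYP-D3(BJ)/def2-SVP misses that at B3LYP-D3(BJ)/def2-TZVP by 5.1 kcal/mol; this step is one of the 50 steps counted.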